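`O=C(NC(C)(C)C)Nc1c2c(cc(c(OC)c2)OC)c(C)n[c:9]1[O-:6].[CH3:7][Cl:8]`

The forecaster thought first of a backside attack at the methyl carbon C7 in `O=C(NC(C)(C)C)Nc1c2c(cc(c(OC)c2)OC)c(C)n[c:9]1[O-:6].[CH3:7][Cl:8]>>CC(NC(Nc1[c:9](nc(C)c2cc(OC)c(cc21)OC)[O:6][CH3:7])=O)(C)C.[Cl-:8]`. The drawing shows an SN2 attack on an alkyl halide by an aryloxide. The substrate is a fused ring system that bears two methoxy groups and a urea side chain. Its O6 carries the negative charge and sits on ring carbon C9, next to the ring nitrogen. The chloromethane supplies C7, bonded to Cl8. In the products O6-C7 is a new bond, C7-Cl8 is gone, and Cl8 is a chloride ion.

The forecaster reasoned that O6 would be a much weaker nucleophile than a simple alkoxide. It argued that the charge should spread into an amide-like unit and through the fused rings. The forecaster assumed that the neighbouring urea group would steady the anion further. The forecaster expected the methoxy groups to help only slightly. It judged that C7 itself would add no penalty. The forecaster thought that the charge would have to end on a compact chloride with nothing around it to help. It concluded that the barrier should be higher than for alkoxides. It reasoned that tightening the contact between the partners would add free energy on top. The forecaster pictured a fairly central transition state that would lean slightly toward the product. It expected C7-Cl8 to be clearly stretched. It expected O6-C7 to stay well beyond a normal ether length.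

A neural network potential named OrbMol v2 provided both geometries and energies. Throughout, barriers count from the two partners' complex, as gas-phase free energy (1 atm, 298 K, Grimme's treatment of low modes), unless noted. For the bonds, GFN2-xTB provided charges and Wiberg bond orders.

On the height of the step, the computation yields a barrier of 17.4 kcal/mol. The blind forecast of 17.0 kcal/mol for the barrier lies 0.4 kcal/mol under the calculated value. The barrier rests on one initial conformer.

The geometry around C7 comes next, and the optimised saddle point has an angle O6-C7-Cl8 of 176° at the saddle. Its bonds at the reacting centre carry a bond order of 0.38 for O6-C7 at the transition state, a bond order of 0.50 for C7-Cl8 and a bond order of 1.31 for C9-O6. By these bond orders, the saddle lies somewhat earlier than the forecaster's guess of a slight lean toward the product.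

The lengths of the two changing bonds remain. The chloromethane in the reactants has a C7-Cl8 distance of 1.81 Å at the reactant end of the path, and the saddle point has C7-Cl8 at 2.26 Å at the saddle point. The forecast of 2.15 Å for C7-Cl8 is 0.11 Å shorter than the calculated value. For the new bond, the product has O6-C7 of length 1.42 Å at the product end, and the saddle point has O6-C7 of length 2.00 Å at the saddle point. The guess of 1.98 Å for O6-C7 is 0.02 Å shorter than the calculated value. The potential aims to copy ωB97M-V with def2-TZVPD.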